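The furan `C[c:4]1o[c:2](C)[cH:3][cH:9]1` carries a methyl group on each of the two ring carbons next to its oxygen, C2 and C4. Neither of these reacting carbons bears a hydrogen. C3 and C9 lie between them and bear one hydrogen each. The aldehyde `Clc1ccccc1[CH:6]=[O:1]` has its reacting carbon C6 joined to one hydrogen, to the carbonyl oxygen O1 and to a benzene ring, and that ring has a chlorine on the carbon next to the point of attachment. The reaction as drawn is `C[c:4]1o[c:2](C)[cH:3][cH:9]1.Clc1ccccc1[CH:6]=[O:1]>>C[C@:4]12O[C@:2](C)([CH:3]=[CH:9]1)[O:1][C@@H:6]2c1ccccc1Cl`. Two bonds form: C4-C6 and C2-O1. C4-C9 drops to a single bond, C3-C2 drops to a single bond, and C6-O1 drops to a single bond, while C9-C3 rises to a double bond. In the product the former furan oxygen bridges C2 and C4, the alkene unit of C3 and C9 forms a second bridge, and C6 and O1 form a third. C6 keeps its hydrogen and the chlorinated ring.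

The same bonds form on both paths, which go by the names endo and exo. The endo path leads to `C[C@:2]12[CH:3]=[CH:9][C@:4](C)(O1)[C@@H:6](c1ccccc1Cl)[O:1]2` and the exo path leads to `C[C@:2]12[CH:3]=[CH:9][C@:4](C)(O1)[C@H:6](c1ccccc1Cl)[O:1]2`, two drawings that differ only in the configuration at C6.

From these structures the forecaster reasoned that the ortho chlorine would keep the aryl ring from lying flat. It reasoned that the two methyl groups on C2 and C4 would flank the incoming aldehyde on the endo path, and that the aryl ring would rub against the furan skeleton there. The forecaster thought that the exo path would let the same ring swing outward into open space. A weak face-to-face attraction between the aryl ring and the furan was thought to be the one gain of the endo arrangement. The forecaster judged that the relief on the exo path would outweigh that gain. The forecaster expected that the exo path would have the lower barrier.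

The level is ωB97M-V/def2-TZVP//B3LYP-D3(BJ)/def2-SVP in the gas phase, the energies are given in electronic energy and a barrier is counted from the separated molecules, unless something else is named. The blind forecast that the exo path would have the lower barrier does not hold: the barrier in electronic energy above the separated molecules at ωB97M-V/def2-TZVP//B3LYP-D3(BJ)/def2-SVP in the gas phase on the endo path, 19.1 kcal/mol, and that on the exo path, 19.2 kcal/mol, are about the same. On the spacing of the two barriers, the barrier in electronic energy above the separated molecules at ωB97M-V/def2-TZVP//B3LYP-D3(BJ)/def2-SVP in the gas phase of the exo path and that of the endo path lie 0.1 kcal/mol apart, which counts as about the same. The endo path and the exo path lie too close to name a winner.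

Each saddle point holds C2, C3, C9, C4, C6 and O1 in a ring of six atoms, endo on the one path and exo on the other. For the changes in bonding at these saddle points, bond orders are Wiberg bond orders in the IAO basis, at B3LYP-D3(BJ)/def2-SVP. As for the position along the path, the transition state is central in both paths. Concerning the two forming bonds C4-C6 and C2-O1, the two paths are about the same in the mean share of their change in bond order that the two forming bonds have made, the share of its change in bond order that C4-C6 has made, the share of its change in bond order that C2-O1 has made and the synchronicity, all at the transition state. Both paths end in a bicycle of the same connectivity, and for the step as a whole the reaction energy in electronic energy between the separate, relaxed molecules of the two sides at ωB97M-V/def2-TZVP//B3LYP-D3(BJ)/def2-SVP in the gas phase on the endo path, -1.2 kcal/mol, and that on the exo path, -1.9 kcal/mol, are about the same. A second pair of barriers completes the comparison: the barrier in electronic energy above the separated molecules at B3LYP-D3(BJ)/def2-SVP in the gas phase on the endo path, 18.6 kcal/mol, and that on the exo path, 18.8 kcal/mol, are about the same.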